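Let us put on the board what the forecaster could see, and what not. It saw the two reactants, `C[CH2:9][CH2:6]N` and `N=[C:7]=[C:4]=N`, the product `[H]/N=[C:7](/[C:4](=N/[H])[CH2:9]C)[CH2:6]N`, and the list of bonds that change. It saw no number of the calculation.

We read the drawing ourselves. In the amine, C6 carries the amino group and is bonded to C9, and C9 carries the methyl group. In the other reactant, C7 and C4 are the two inner carbons, each doubly bonded to a nitrogen at the outside. In the product, C6-C7 is a new bond and C9-C4 is a new bond, while C6-C9 is lost. The four reacting atoms make up a ring of four at the saddle point.

Now the reasoning of the forecaster. The forecaster reasoned that cutting a single bond between two methylene carbons would be costly. It thought, mistakenly, that neither carbon carries a group able to support a developing radical or ion; in fact the amino group on C6 can stabilise a radical or a cation there. The forecaster judged the product to be the more stable side, and it thought that two new single bonds would replace one single bond and one pi bond. Even so, the forecaster expected a four-centre arrangement to demand stretching of C6-C9 before either new bond had formed appreciably, so it expected a very high barrier. For the geometry, the forecaster pictured C6-C9 as considerably elongated and expected C9-C4 to be still long. The forecaster weighed the favourable overall change against the cost of the bond breaking, and it concluded that the transition state would be central.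

Then we turn to the geometry that the calculation gives. The saddle point shows lengths of 2.55 Å for C6-C7 and 2.37 Å for C9-C4 and 2.58 Å for C6-C9 at the transition state. To ask how much of each bond is there we need a convention: bond orders are Wiberg bond orders in the IAO basis and charges are IAO charges, at B3LYP-D3(BJ)/def2-SVP on the data set's geometries. On the breaking bond, the calculation gives a bond order of 0.30 for C6-C9 at the transition state, and C6-C9 has made 70% of its change in bond order. On the two new bonds: C6-C7 has made 14% of its change in bond order, and C9-C4 has made 21% of its change in bond order. For the three of them as a group, on average the three forming and breaking bonds stand at 35% of their change in bond order. The calculation also gives a synchronicity of 0.51 at the transition state.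

Next the energies, and here too a convention comes in: what follows is electronic energy at B3LYP-D3/TZVP in the gas phase wherever nothing else is named, with each barrier counted from the separate reactants, each as the data set optimised it on its own. The energies are the RGD1 data set's own, at B3LYP-D3/TZVP; the set assigned the saddle point to this reaction with a trained classifier and reports no path followed from it at a DFT level; bond orders and charges are ours, at B3LYP-D3(BJ)/def2-SVP on the data set's geometries. For the climb, the calculation gives a barrier in electronic energy at B3LYP-D3/TZVP in the gas phase (above the separate reactants, each as the data set optimised it on its own) that comes to 65.8 kcal/mol. Between the two sides it gives a -49.8 kcal/mol reaction energy in electronic energy at B3LYP-D3/TZVP in the gas phase (between the molecules of the two sides, each as the data set optimised it on its own). For the way back it gives a reverse barrier in electronic energy at B3LYP-D3/TZVP in the gas phase (above the product as the data set optimised it on its own) that comes to 115.6 kcal/mol.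

Now we go through the items one by one. On the barrier: the blind forecast of 88.0 kcal/mol for the barrier in electronic energy at B3LYP-D3/TZVP in the gas phase (above the separate reactants, each as the data set optimised it on its own) lies 22.2 kcal/mol over the calculated value. On C9-C4: the blind forecast of 2.25 Å for C9-C4 at the transition state is 0.12 Å shorter than the calculated value and counts as a hit. On C6-C9: the forecast of 2.15 Å for C6-C9 is 0.43 Å shorter than the calculated value. On the position of the saddle point: the blind forecast that the transition state would be central does not hold: the saddle point is early.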